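We begin at the reactant end of the path, before any bond has started to change, with the reaction as drawn: `COC(=O)[C:3]1=[CH:8][C@H:9]2C[C@@](C)([N+](=O)[O-])[C@@H:7]1[O:6][C:1]2=O>>COC(=O)[C:3]1=[CH:7][C@](C)([N+](=O)[O-])C[CH:9]=[CH:8]1.O=[C:1]=[O:6]`. The step drawn here, read from left to right, is a retro-Diels-Alder loss of carbon dioxide from the bicyclic adduct of a 2-pyrone and an alkene.

The reactant `COC(=O)[C:3]1=[CH:8][C@H:9]2C[C@@](C)([N+](=O)[O-])[C@@H:7]1[O:6][C:1]2=O` is built on a six-membered carbocycle, which runs through C3, C8, C9, a methylene carbon, a quaternary carbon and C7, and closes back to C3. Within that ring, C3 and C8 are joined by a double bond. C7 and C9 stand opposite each other in the ring, and a two-atom bridge links them: O6 is bonded to C7, C1 is bonded to C9, and O6 and C1 are bonded to each other. C1 also carries a doubly bonded oxygen, which makes the bridge a ring ester.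

The groups at the reacting atoms can be read off the drawing. C3 carries the methyl ester group and has C7 as a ring neighbour. C7 carries one hydrogen, and its third carbon-or-oxygen neighbour is the quaternary carbon, which bears a methyl group and a nitro group. C9 carries one hydrogen and is bonded to C8, C1 and the methylene carbon, which separates C9 from the carbon bearing the nitro group. C8 carries one hydrogen.

Two bonds break in the step: C9-C1 and C7-O6. Both belong to the bridge, and their loss releases C1 and O6 as one unit with the other oxygen still on C1, which is the product `O=[C:1]=[O:6]`, carbon dioxide. O6-C1 rises to a double bond. In the remaining ring, C9-C8 rises to a double bond, C3-C7 rises to a double bond, and C8-C3 drops to a single bond. The product `COC(=O)[C:3]1=[CH:7][C@](C)([N+](=O)[O-])C[CH:9]=[CH:8]1` is a six-membered ring with two double bonds, C3-C7 and C9-C8, joined through C8-C3. The ester group stays on C3, and the methyl and nitro groups stay on their carbon, now bonded to C7 and the methylene carbon. Each of C7, C8 and C9 keeps its one hydrogen.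

Energies are electronic, at B3LYP-D3(BJ)/def2-SVP in the gas phase, counted from the minimum at the reactant end of the path; how far a bond has come means the share made of its change in Wiberg bond order between the path's two ends. 32.6 kcal/mol up to the saddle point, -9.0 kcal/mol from end to end of the path. The saddle point in numbers: C9-C1 1.82 Å (bond order 0.56) and C7-O6 2.14 Å (bond order 0.28). The 246 steps of its class, computed alike, have a median of 54% for how far the two breaking bonds have come at the saddle point, and eight of ten lie between 53% and 55%; here it is 55% on the mean: this step lies at the upper edge of that span, within a point of its end. Halved at the median of their reaction energies, -9.5 kcal/mol, these steps show a median of 54% at the saddle points of the more downhill half and of 54% in the other half: within a point of each other: in this class the two halves do not part; this step is of the less downhill half. From class to class: of the 167 classes computed alike, the third whose median reaction energies are the most downhill (-107.9 kcal/mol to -35.0 kcal/mol) has its classes' saddle points at a median of 26%, the middle third 39%, the third at the uphill end (-7.8 kcal/mol to +38.4 kcal/mol) 51%; this step's class, at -9.5 kcal/mol, is of the middle third; for related steps textbooks know this direction, the more downhill the earlier the saddle point, as the Hammond postulate. Of every 100 steps of this step's class 0 have the bond in C9-C1's place further along at the saddle point, 100 the one in C7-O6's place, and in 0 the two are level or no call can be made; in this step C7-O6 is the further along. In this step's class the bonds have come within one point of the class's median in eight of ten or more of the steps: so much to allow for on a next step of the class. With the geometries unchanged, a better level, ωB97M-V/def2-TZVP, gives this step a barrier of 39.8 kcal/mol.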